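`COC(=O)[C:7]1=[C:1](C=O)[C@@H:6]2[CH:4]=[CH:8][C@H:2]1[CH2:3][CH2:10]2`

We start at the board with the groups as drawn. The ester group sits on C7, the aldehyde group sits on C1, and these two carbons share a double bond. C1 is joined to the bridgehead C6, and C7 is joined to the bridgehead C2. A saturated two-carbon bridge, C3 and C10, ties C2 to C6, and a second double bond, between C4 and C8, spans the same two bridgeheads. Neither group sits on C2, C3, C6 or C10.

We write the reaction out in full: `COC(=O)[C:7]1=[C:1](C=O)[C@@H:6]2[CH:4]=[CH:8][C@H:2]1[CH2:3][CH2:10]2>>COC(=O)[c:7]1[c:1](C=O)[cH:6][cH:4][cH:8][cH:2]1.[CH2:3]=[CH2:10]`. C6-C10 breaks, C2-C3 breaks, and C3-C10 rises to a double bond, while a benzene ring carrying the ester and aldehyde groups stays behind. As drawn, from left to right, this step is a retro-Diels-Alder loss of an alkene from a bicyclooctadiene to an arene.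

What would one guess from these drawings alone? The forecaster reasoned that both groups would act as acceptors, with the aldehyde the stronger of the two. It expected C6-C10 to loosen ahead of C2-C3 on account of the aldehyde group on C1. The forecaster expected one transition state for both bonds, with no intermediate. It reasoned that the bridgehead bonds would have to stretch considerably before the benzene ring paid anything back. The forecaster expected the two groups and the pull toward the benzene ring to lower the barrier below that of a plain hydrocarbon. The forecaster pictured the transition state roughly midway, with both bonds stretched but neither cleaved.

Before we walk the path from the reactant end, we fix our terms. Barriers are counted from the minimum at the reactant end of the path; unless something else is named they are given in electronic energy, in the gas phase, at B3LYP-D3(BJ)/def2-SVP. The charges are IAO charges and the bond orders are of Wiberg's kind, in the IAO basis.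

We put a finger on C6-C10 and C2-C3: at 5% of the stretch of the path in which the bonds change the electronic energy at B3LYP-D3(BJ)/def2-SVP in the gas phase is 7.6 kcal/mol above the minimum at the reactant end of the path, with C6-C10 at 1.71 Å (bond order 0.88), C2-C3 at 1.72 Å (0.87).

Where does the transition state lie? The transition state lies at 45% of the stretch of the path in which the bonds change. The blind forecast that the transition state would be central holds: judged by how far the bond changes have come at the transition state, 52% on average (under 40% early, over 60% late), the transition state is central; the per cent of the stretch says where it lies on the way, which is another measure.

How high is the climb? The calculation gives a 35.5 kcal/mol barrier in electronic energy above the minimum at the reactant end of the path at ωB97M-V/def2-TZVP//B3LYP-D3(BJ)/def2-SVP in the gas phase. Beside it stands a 29.4 kcal/mol barrier in electronic energy above the minimum at the reactant end of the path at B3LYP-D3(BJ)/def2-SVP in the gas phase. The blind forecast of 33.0 kcal/mol for the barrier in electronic energy above the minimum at the reactant end of the path at B3LYP-D3(BJ)/def2-SVP in the gas phase lies 3.6 kcal/mol over the calculated value.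

Now for the two breaking bonds themselves: do they change one after the other, or side by side? The blind forecast that C6-C10 would change before C2-C3 along the path does not hold: along the path C2-C3 and C6-C10 change together. C6-C10 reaches half of its change at 44% of the stretch of the path in which the bonds change, and C2-C3 reaches half of its change at 43% of that stretch. At the transition state, C2-C3 and C6-C10 are about equally far along. On the shape of the path, the blind forecast that the path would run in one stage holds: the path runs in one stage.

We go back to C6-C10 and C2-C3 once more, out on the far side of the saddle: at 98% of the stretch of the path in which the bonds change the electronic energy at B3LYP-D3(BJ)/def2-SVP in the gas phase is 10.6 kcal/mol above the minimum at the reactant end of the path, with C6-C10 at 2.62 Å (bond order 0.05), C2-C3 at 2.63 Å (0.05).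

The point at 98% of that stretch is not the path's end: its energy stands 11.6 kcal/mol above the minimum at the product end of the path. For the whole step we have a reaction energy in electronic energy between the minima at the two ends of the path at B3LYP-D3(BJ)/def2-SVP in the gas phase that comes to -1.0 kcal/mol. B3LYP-D3(BJ)/def2-SVP puts this step's reaction energy too low: on the same geometries ωB97M-V/def2-TZVP gives +3.1 kcal/mol. In electronic energy the step is therefore uphill, not downhill.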